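Which bonds have to be made and broken, and between which of the labelled atoms, in `COC/[CH:6]=[CH:8]/COC/[CH:2]=[CH:1]/[CH:3]=[CH2:7]>>COC[C@H:6]1[CH2:7][CH:3]=[CH:1][C@H:2]2COC[C@@H:8]21`? As drawn, from left to right, this step is an intramolecular Diels-Alder reaction. Two bonds form, C7-C6 and C2-C8. And which bonds break? As drawn, no atom loses a neighbour; what you lose on the product side are three double bonds. C6-C8 drops to a single bond, C1-C2 drops to a single bond, and C7-C3 drops to a single bond. C3-C1 rises to a double bond, the one double bond of the product.

What are you looking at on each side? On the left stands a single open chain with no ring in it. Its diene runs from C7 through C3 and C1 to C2, and its third double bond joins C6 and C8. What sits at the reacting atoms? C7 is a methylene end, and C6 carries a methoxymethyl group. C2 and C8 are the two ends of a tether: two methylene groups with an ether oxygen between them. On the right stands a single molecule again, now with two rings that share the C2-C8 bond. One is a six-membered ring of carbon atoms, the other a five-membered ring that holds the ether oxygen. C2, C6 and C8 are drawn as stereocentres.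

Both reaction energies are taken between the reactant and the product, each at its lowest located minimum, the reactant side's energy being taken off the product side's; in this class one molecule becomes another; the level is B3LYP-D3(BJ)/def2-SVP in the gas phase, for geometries and harmonic frequencies too; free energies are for ideal gases at 298.15 K, each species at 1 atm. In electronic energy the reaction energy is -35.5 kcal/mol, in free energy -28.8 kcal/mol: this step's correction comes to +6.7 kcal/mol. The correction splits into +2.3 kcal/mol from zero-point energy and thermal enthalpy and +4.4 kcal/mol from the entropy term. Taking every class together, over 14,077 computed steps in which one molecule becomes another, none larger than 26 non-hydrogen atoms, the middle one of the corrections is 0.0 kcal/mol; four in five stay between -1.7 kcal/mol and +2.8 kcal/mol; where no class is known, nothing is added to the electronic reaction energy; keep a margin of 2.8 kcal/mol. Among 360 counted steps of this class the median correction is +7.5 kcal/mol; +6.3 kcal/mol to +9.1 kcal/mol holds four in five; this step's own correction lies inside that range. To estimate the reaction energy in free energy of a further step of this class, add 7.5 kcal/mol to its electronic reaction energy and allow 1.6 kcal/mol, that range's farthest reach from its median; it is the correction's spread that the margin measures: how accurate the reaction energy is at this level is another matter. Here the rule by the count of molecules leaves -35.5 kcal/mol as it stands, and the calculation gives -28.8 kcal/mol: a gap of 6.7 kcal/mol, outside that rule's margin of 2.8 kcal/mol. By the class's rule the estimate is -35.5 kcal/mol plus 7.5 kcal/mol, or -28.0 kcal/mol: a gap of 0.8 kcal/mol to the computed -28.8 kcal/mol, inside that rule's margin of 1.6 kcal/mol; on this step the class's rule is the closer of the two.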